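At the reactant end of the path stand two separate molecules, each with its bonds as drawn: the azide `C=CC[N:6]=[N+:5]=[N-:2]` and the alkene `C[C:4](C)=[CH:8]CC#N`. The reaction as drawn is `C=CC[N:6]=[N+:5]=[N-:2].C[C:4](C)=[CH:8]CC#N>>C=CC[N:6]1[N:5]=[N:2][C:4](C)(C)[C@H:8]1CC#N`. The step drawn here, read from left to right, is a 1,3-dipolar cycloaddition of an azide to an alkene.

In the azide, a chain of three nitrogen atoms runs N6, N5, N2. N6 carries the allyl group, N5 in the middle bears the formal positive charge, and N2 at the terminus bears the formal negative charge. In the alkene, C8-C4 is the double bond. C4 carries two methyl groups, while C8 carries one hydrogen and a methylene group that leads to the cyano group. The allyl group keeps its own carbon-carbon double bond on both sides of the arrow.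

Reading across the arrow, two bonds form: N6-C8 and N2-C4. The two ends of the nitrogen chain are thus joined to the two alkene carbons, and in `C=CC[N:6]1[N:5]=[N:2][C:4](C)(C)[C@H:8]1CC#N` the new ring has five members, three nitrogen atoms and two carbon atoms. C8-C4 drops to a single bond, and N6-N5 drops to a single bond. N5 and N2 carry no formal charge in the drawn product. The open matters are where on the path the transition state lies, how high it stands and how far the forming bonds have come there.

The setting, unless another is named: electronic energy, B3LYP-D3(BJ)/def2-SVP, the gas phase, with a barrier measured from the complex of the two partners. Bond orders are Wiberg bond orders in the IAO basis. The atoms to look at are N6 and C8 on one side and N2 and C4 on the other. Once 3% of the stretch of the path in which the bonds change lies behind, the electronic energy at B3LYP-D3(BJ)/def2-SVP in the gas phase has come to 13.9 kcal/mol above the complex of the two partners; N6-C8 measures 2.49 Å (bond order 0.06), N2-C4 measures 2.59 Å (0.05).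

Where does the transition state lie? The transition state lies at 44% of the stretch of the path in which the bonds change. How high does it stand? The calculation gives a 23.8 kcal/mol barrier at B3LYP-D3(BJ)/def2-SVP in the gas phase, in electronic energy, above the complex of the two partners and, beside it, a 28.1 kcal/mol barrier at ωB97M-V/def2-TZVP//B3LYP-D3(BJ)/def2-SVP in the gas phase, in electronic energy, above the complex of the two partners. How far have the forming bonds come at that saddle point? At the transition state the two forming bonds stand, on average, at 36% of their change in bond order; under 40% counts as early and over 60% as late, so it is early; the per cent of the stretch measures something else, the place on the way. The path has a single stage.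

On the far side of the transition state, N6, C8, N2 and C4 remain the atoms to look at. Once 77% of the stretch of the path in which the bonds change lies behind, the electronic energy at B3LYP-D3(BJ)/def2-SVP in the gas phase has come to 10.8 kcal/mol above the complex of the two partners; N6-C8 measures 1.84 Å (bond order 0.72), N2-C4 measures 1.74 Å (0.77). The point at 77% of that stretch is not the path's end: its energy stands 28.6 kcal/mol above the minimum at the product end of the path. The step comes out with a -17.8 kcal/mol reaction energy at B3LYP-D3(BJ)/def2-SVP in the gas phase, in electronic energy, between the minima at the two ends of the path.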